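The bonds to be made in `C[C:5](=[O:4])[CH:8]=[C:9]=[O:1].Clc1cccc([C:7]#[CH:10])c1>>C[c:5]1[o:4][cH:10][c:7](-c2cccc(Cl)c2)[c:9](=[O:1])[cH:8]1` are O4-C10 and C9-C7, and the drawing has no bond that breaks outright. O4 is the carbonyl oxygen on C5, C9 is the ketene carbon that carries O1, and the alkyne offers its terminal carbon C10 and C7, the carbon bonded to the aryl ring. Around the new ring the drawing also moves its double bonds: C5-C8 rises to a double bond, O4-C5 drops to a single bond, C8-C9 drops to a single bond, and C7-C10 drops from a triple to a double bond. The drawn product `Cc1cc(=O)c(-c2cccc(Cl)c2)co1` has a six-membered ring with one oxygen in it. The step drawn here, read from left to right, is a [4+2] cycloaddition of an alpha-oxoketene with an alkyne to a 4H-pyran-4-one.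

What does it cost to reach the saddle point between these structures? How does that height change from one kind of energy to the next, and what does the choice of reference state do to a free energy? Throughout, energies are given in electronic energy at ωB97M-V/def2-TZVP//B3LYP-D3(BJ)/def2-SVP in the gas phase, unless something else is named, and a barrier is counted from the separated molecules. On that footing the step has a barrier in electronic energy above the separated molecules at ωB97M-V/def2-TZVP//B3LYP-D3(BJ)/def2-SVP in the gas phase that comes to 24.7 kcal/mol.

The next kind of energy brings in the vibrational zero-point term. With it the step has a barrier in electronic energy with zero-point energy above the separated molecules at ωB97M-V/def2-TZVP//B3LYP-D3(BJ)/def2-SVP in the gas phase that comes to 25.6 kcal/mol. Going from electronic energy to electronic energy with zero-point energy at B3LYP-D3(BJ)/def2-SVP in the gas phase moves the barrier, counted from the separated molecules, by 0.9 kcal/mol, which counts as about the same. Enthalpy is the next stop on the way to free energy. For this kind the calculation yields a barrier in enthalpy above the separated molecules at ωB97M-V/def2-TZVP//B3LYP-D3(BJ)/def2-SVP in the gas phase that comes to 25.3 kcal/mol. Going from electronic energy to enthalpy at B3LYP-D3(BJ)/def2-SVP in the gas phase moves the barrier, counted from the separated molecules, by 0.6 kcal/mol, which counts as about the same.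

What of free energy, taken with a reference pressure? Here the step shows a barrier in free energy (harmonic, 1 atm) above the separated molecules at ωB97M-V/def2-TZVP//B3LYP-D3(BJ)/def2-SVP in the gas phase that comes to 37.9 kcal/mol. Going from electronic energy to free energy (harmonic, 1 atm) at B3LYP-D3(BJ)/def2-SVP in the gas phase raises the barrier, counted from the separated molecules, by 13.2 kcal/mol. The treatment of the low vibrational modes is the next choice. That treatment leads to a barrier in free energy (low modes after Grimme, 1 atm) above the separated molecules at ωB97M-V/def2-TZVP//B3LYP-D3(BJ)/def2-SVP in the gas phase that comes to 39.3 kcal/mol. Going from electronic energy to free energy (low modes after Grimme, 1 atm) at B3LYP-D3(BJ)/def2-SVP in the gas phase raises the barrier, counted from the separated molecules, by 14.6 kcal/mol.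

The standard state of a free energy for dissolved molecules is the reference concentration at which each species is taken to stand when that free energy is quoted. Under this reference, the harmonic route leads to a barrier in free energy (harmonic, 1 M) above the separated molecules at ωB97M-V/def2-TZVP//B3LYP-D3(BJ)/def2-SVP in the gas phase that comes to 36.0 kcal/mol. Going from electronic energy to free energy (harmonic, 1 M) at B3LYP-D3(BJ)/def2-SVP in the gas phase raises the barrier, counted from the separated molecules, by 11.3 kcal/mol. The low-mode route arrives at a barrier in free energy (low modes after Grimme, 1 M) above the separated molecules at ωB97M-V/def2-TZVP//B3LYP-D3(BJ)/def2-SVP in the gas phase that comes to 37.4 kcal/mol. Going from electronic energy to free energy (low modes after Grimme, 1 M) at B3LYP-D3(BJ)/def2-SVP in the gas phase raises the barrier, counted from the separated molecules, by 12.7 kcal/mol.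

Where does the path end? The step shows a -52.0 kcal/mol reaction energy in electronic energy between the minima at the two ends of the path at ωB97M-V/def2-TZVP//B3LYP-D3(BJ)/def2-SVP in the gas phase. The calculation also has a -56.2 kcal/mol reaction energy in electronic energy between the minima at the two ends of the path at B3LYP-D3(BJ)/def2-SVP in the gas phase.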